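A sceptic asks first what is actually on the page: `CCOC(=O)c1ccc[c:7](-[c:4]2[n:2][o:8][c:5](=O)[o:1]2)c1>>CCOC(=O)c1ccc[c:7]([N:2]=[C:4]=[O:1])c1.O=[C:5]=[O:8]`. The forecaster reasoned that this one molecule should fall apart into two. As drawn, from left to right, this step is a loss of carbon dioxide from a dioxazolone to an isocyanate (the Lossen type). The ring holds five atoms, namely C4, N2, O8, C5 and O1. C4 carries the aryl carbon C7, and C5 carries a carbonyl oxygen outside the ring. On the product side C7 is joined to N2, while C5 leaves with O8 and its carbonyl oxygen as carbon dioxide. So three bonds break, C7-C4, N2-O8 and C5-O1, and one forms, C7-N2.

What has to be known about the saddle point? The forecaster pictured the aryl carbon C7 bridging C4 and N2. The new C7-N2 bond should be only partly formed there, with the distance still long. The forecaster reasoned that the C5-O1 bond need not be far advanced at that point, since carbon dioxide formation should be strongly downhill and could be completed past the barrier. It thought that this bond would be stretched only somewhat beyond a normal single bond. The forecaster argued that so exothermic a step should not have a very late transition state. It reasoned that three bonds loosening together would rule out an early one. The forecaster concluded that the transition state would be central. The forecaster reasoned that opening the nitrogen-oxygen bond and moving the aryl group would demand a real price. It thought that the release of carbon dioxide would offset part of that price.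

Now each claim needs its number. How close has C7 come to N2 at the saddle point? The optimised structure sets a C7-N2 distance of 1.39 Å at the product end of the path beside a C7-N2 distance of 2.14 Å at the transition state. The forecast of 2.05 Å for C7-N2 was 0.09 Å too short, which counts as a hit. What of the tie that C7 must give up? For C7-C4 the path runs from a C7-C4 distance of 1.46 Å at the reactant end of the path to a C7-C4 distance of 1.53 Å at the transition state. And the ring bond that has to open for carbon dioxide to leave? Computed values for it are a C5-O1 distance of 1.38 Å at the reactant end of the path and a C5-O1 distance of 2.10 Å at the transition state. The forecast of 1.78 Å for C5-O1 was 0.32 Å too short. That leaves N2-O8, which stands at an N2-O8 distance of 1.41 Å at the reactant end of the path and then an N2-O8 distance of 1.93 Å at the transition state.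

Distances of different bonds still need a common measure. The charges are IAO charges and the bond orders are of Wiberg's kind, in the IAO basis, at B3LYP-D3(BJ)/def2-SVP. How far, then, has each bond come? C7-N2 has made 15% of its change in bond order at the transition state, and C7-C4 has made 21% of its change in bond order. N2-O8 has made 65% of its change in bond order, and C5-O1 has made 78% of its change in bond order. Inside the ring, the saddle point has C4-O1 with a bond order of 1.49 and O8-C5 with a bond order of 1.66. The four forming and breaking bonds have made 45% of their change in bond order on average, with a synchronicity of 0.60 at the transition state. The blind forecast that the transition state would be central holds: the transition state is central. As for the course of the path, the path has a single stage.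

Does charge move on the ring oxygens as well? The calculation sets O1 with a charge of -0.30 e at the reactant end of the path beside O1 with a charge of -0.46 e at the transition state. The other ring oxygen shows O8 with a charge of -0.21 e at the reactant end of the path and O8 with a charge of -0.30 e at the transition state.

One question remains open: what does all this cost? What follows is electronic energy at PBE0-D3(BJ)/def2-SVP on geometries from B3LYP-D3(BJ)/def2-SVP in the gas phase wherever nothing else is named, with each barrier counted from the reactant at its lowest located minimum. The overall change comes with a reaction energy of -35.9 kcal/mol in electronic energy between the separate, relaxed molecules of the two sides at PBE0-D3(BJ)/def2-SVP//B3LYP-D3(BJ)/def2-SVP in the gas phase. The climb to the saddle point comes out as a 49.8 kcal/mol barrier in electronic energy above the reactant at its lowest located minimum at PBE0-D3(BJ)/def2-SVP//B3LYP-D3(BJ)/def2-SVP in the gas phase. The blind forecast of 36.0 kcal/mol for the barrier in electronic energy above the reactant at its lowest located minimum at PBE0-D3(BJ)/def2-SVP//B3LYP-D3(BJ)/def2-SVP in the gas phase was 13.8 kcal/mol too low.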